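In `COC(OC)[N+:1](=[CH2:7])[CH-:10]/[CH:6]=[C:8](/C)[CH3:4]>>COC(OC)[N:1]([CH3:7])/[CH:10]=[CH:6]\[C:8](C)=[CH2:4]`, H4-C7 has to form and H4-C4 has to break. The step drawn here, read from left to right, is a [1,6] shift of hydrogen from a methyl group, cis to the dipole on the far carbon of the vinyl group, to the methylene end of a vinyl azomethine ylide, giving an N-methyl-1-aminodiene.

I read the chain atom by atom: C4, C8, C6, C10, N1, C7. C4 is a methyl carbon on C8, and C8 carries a second methyl group. N1 bears the formal positive charge and C10 the formal negative charge. N1 also carries a carbon with two methoxy groups. Now the rest of the chain. C4-C8 rises to a double bond. C8-C6 drops to a single bond. C6-C10 rises to a double bond. N1-C7 drops to a single bond. In the drawn product, C7 is a methyl carbon on N1.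

For what comes, I take this convention: the charges are IAO charges and the bond orders are of Wiberg's kind, in the IAO basis, at B3LYP-D3(BJ)/def2-SVP. That leaves me with open questions. How stretched is H4-C4 at the saddle point, and how close has H4 come to C7? Does one of the two bonds run ahead of the other? Does H4 change its charge on the way? How high is the climb, and where does the step end?

Geometry comes next. The optimised structure has an H4-C4 distance of 1.12 Å at the reactant end of the path. The saddle point shows lengths of 1.56 Å for H4-C7 and 1.25 Å for H4-C4 at the transition state.

Now the progress of each bond. H4-C4 stands at 30% of its change in bond order. On the other bond, H4-C7 stands at 29% of its change in bond order. I commit to the comparison: at the transition state, H4-C4 and H4-C7 are about equally far along. I also note a synchronicity of 0.98 at the transition state.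

What about the chain? I find C4-C8 with a bond order of 1.24 at the transition state and C6-C10 with a bond order of 1.39. The other two bonds there are C8-C6 with a bond order of 1.47 and N1-C7 with a bond order of 1.22.

Where does this point lie between the two ends? This is an early transition state. And is anything hiding along the way? The path runs in one stage.

For the moving atom I set 0.13 e on H4 at the reactant end of the path beside 0.14 e on H4 at the transition state.

Now the energy, and I pin down how I count it: unless something else is named, barriers are counted from the minimum at the reactant end of the path and given in electronic energy, in the gas phase, at ωB97M-V/def2-TZVP//B3LYP-D3(BJ)/def2-SVP. The calculation gives a 5.4 kcal/mol barrier at ωB97M-V/def2-TZVP//B3LYP-D3(BJ)/def2-SVP in the gas phase, in electronic energy, above the minimum at the reactant end of the path. The step closes with a reaction energy of -31.6 kcal/mol at ωB97M-V/def2-TZVP//B3LYP-D3(BJ)/def2-SVP in the gas phase, in electronic energy, between the minima at the two ends of the path.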